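Which bonds have to be made in `COC[N:9]=[N+:3]=[N-:6].C[C:8]#[C:5]C(F)F>>COC[n:9]1[n:3][n:6][c:5](C(F)F)[c:8]1C`, and what barrier does this step have?

Start with the two bonds to be made: N9-C8 and N6-C5. As drawn, from left to right, this step is a 1,3-dipolar cycloaddition of an azide to an alkyne. The azide `COC[N:9]=[N+:3]=[N-:6]` is a chain of three nitrogens. N9 is its substituted end and carries a methoxymethyl group, a methylene carbon joined to a methoxy oxygen; N3 in the middle bears the formal positive charge, and N6 at the free end bears the formal negative charge. N9-N3 and N3-N6 are drawn as double bonds. The alkyne `C[C:8]#[C:5]C(F)F` has a C8-C5 triple bond, with a methyl group on C8 and a difluoromethyl group on C5. In the product `COC[n:9]1[n:3][n:6][c:5](C(F)F)[c:8]1C`, a triazole, the new bonds N9-C8 and N6-C5 close a five-membered ring of N9, N3, N6, C5 and C8. The formal charges are gone, and N9-N3, N3-N6 and C8-C5 are now ring bonds. N9 bears the methoxymethyl group and C8 the methyl group, while C5 bears the difluoromethyl group.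

On geometries from B3LYP-D3(BJ)/def2-SVP throughout: electronic energies in the gas phase, with barriers from the complex of the two partners. This step's barrier reads 20.0 kcal/mol at B3LYP-D3(BJ)/def2-SVP and 23.2 kcal/mol at ωB97M-V/def2-TZVP, a move by +3.2 kcal/mol. That move has a median of +3.9 kcal/mol in its class (34 steps computed alike) and runs from +3.1 kcal/mol to +5.0 kcal/mol in eight of ten: this step lies inside that span. What carries over to a next step computed alike is the barrier at B3LYP-D3(BJ)/def2-SVP plus the class's median, with an allowance of 1.1 kcal/mol, as an estimate of the barrier at ωB97M-V/def2-TZVP: eight of ten or more of the counted steps lay inside. With nothing added this step's barriers at B3LYP-D3(BJ)/def2-SVP and at ωB97M-V/def2-TZVP lie 3.2 kcal/mol apart; the class's median added gives a sum of 23.9 kcal/mol, 0.7 kcal/mol away: within the allowance. This step is one of the 34 steps counted.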